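I start with what is drawn. One partner is `N/[N:5]=[NH+:2]\[C-:8](N)N`. C8 carries a formal negative charge and two amino groups. Its third neighbour is N2, which carries a hydrogen and a formal positive charge. N2 is double-bonded to N5, and N5 bears a further amino group. The other partner is methane, `[CH4:1]`, with carbon C1 and the hydrogen H1 that I have to watch.

The product is `N[NH:5][NH:2][C:8](N)(N)[CH3:1]`. I read off what must happen. C8-C1 forms, and this puts the methyl group on the carbon with the two amino groups. N5-H1 forms, and N5 gets a hydrogen. C1-H1 breaks. The formal charges are gone in the product. I count the ring of reacting atoms: C8, N2, N5, H1, C1. Five atoms.

My questions are these. How high is the barrier? Where on the path does the transition state lie? Does the hydrogen move while the carbon-carbon bond closes, or is there an order between them?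

I fix my terms before any number. For the energies, unless something else is named, an energy here is an electronic energy at B3LYP-D3(BJ)/def2-SVP in the gas phase, and a barrier is counted from the complex of the two partners. For the bonds, by bond order is meant the Wiberg bond order in the IAO basis.

Now I walk the path from the reactant end. I look at H1 between C1 and N5, and at the gap between C8 and C1. The calculation gives a clear view of both: at 25% of the stretch of the path in which the bonds change the electronic energy at B3LYP-D3(BJ)/def2-SVP in the gas phase is 20.4 kcal/mol above the complex of the two partners, with C8-C1 at 2.64 Å (bond order 0.05), N5-H1 at 1.59 Å (0.18), C1-H1 at 1.16 Å (0.78).

Next I want the top. Where is it? The calculation says that the transition state lies at 38% of the stretch of the path in which the bonds change. The climb to it comes out as a 30.5 kcal/mol barrier in electronic energy above the complex of the two partners at B3LYP-D3(BJ)/def2-SVP in the gas phase. On the same geometries, a second level gives a 29.7 kcal/mol barrier in electronic energy above the complex of the two partners at ωB97M-V/def2-TZVP//B3LYP-D3(BJ)/def2-SVP in the gas phase.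

I move on past the top. Again I look at the same three contacts. Where is H1 now, and how close has the methyl carbon come to C8? According to the calculation, at 51% of the stretch of the path in which the bonds change the electronic energy at B3LYP-D3(BJ)/def2-SVP in the gas phase is 28.8 kcal/mol above the complex of the two partners, with C8-C1 at 2.44 Å (bond order 0.37), N5-H1 at 1.08 Å (0.73), C1-H1 at 1.77 Å (0.19).

That leaves the question of sequence. Two events involve H1, and one involves the two carbons. For the pair at the hydrogen, the calculation finds that along the path N5-H1 and C1-H1 change together. For the hydrogen transfer against the carbon-carbon bond, it finds that along the path N5-H1 changes before C8-C1.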